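On seeing `N(c1ccnc(N[CH2:7]c2cc(C)no2)n1)c1n[nH]c(C)c1.c1c2c(C(=O)[N:6]([O:1])C2=O)ccc1>>n1c(N[CH:7]c2onc(c2)C)nc(Nc2cc(C)[nH]n2)cc1.O=C1[N:6]([OH:1])C(c2ccccc21)=O` the forecaster reasoned that the radical left at C7 would be doubly stabilised. As drawn, the step is a hydrogen atom transfer to the phthalimide N-oxyl radical.

What has to be known before any height can be named? The strength of the bond under attack comes to mind, and nothing on the page states it. The forecaster argued that the nitrogen lone pair would donate into the radical centre, and that delocalisation of that lone pair into the pyrimidine would weaken this somewhat. It expected the isoxazole ring to add allyl-like delocalisation. The C7-H7 bond should therefore be fairly weak, close in strength to the oxygen-hydrogen bond of the hydroxyphthalimide, which should itself be rather weak.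

And what must be paid to move the hydrogen? The forecaster reasoned that a hydrogen moving between carbon and oxygen would carry a real reorganisation cost. Polar stabilisation from the amino donor should lower the barrier. It assumed that the two partners would be bound to each other, and that losing some of that binding at the transition state would raise the barrier a little.

Where should the hydrogen sit at the top? The forecaster expected a transition state near the centre, with both bonds stretched by a similar amount. H7-O1 should be the shorter of the two, since oxygen would have the smaller radius.

All of that is reasoning from drawings, and each part of it needs a number. The origin of both geometries and energies is a neural network potential, OrbMol v2. The potential mimics ωB97M-V with def2-TZVPD. A small network taught on like steps at the potential's target DFT level adjusted the electronic energies and left the geometries unchanged. For the energies below, the scale is gas-phase electronic energy, from the two partners' complex.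

How high is the step, then? The calculation arrives at a barrier of 20.3 kcal/mol. The blind forecast of 12.0 kcal/mol for the barrier ended up 8.3 kcal/mol too low. One arrangement and conformer of the partners was followed, and a lower one may exist.

What does the whole step give back? It comes to a -2.3 kcal/mol reaction energy from the first minimum to the last, the products staying together as one complex.

Does the oxyl's own framework take part, or only the hydrogen? The bond between N6 and the radical oxygen has to be looked at too. The computed structures have N6-O1 of length 1.25 Å at the reactant end of the path, N6-O1 at 1.32 Å at the saddle and N6-O1 at 1.36 Å in the path's last minimum.

That leaves the two bonds to the hydrogen, and the carbon side can be asked about on its own. The optimised structures show a C7-H7 distance of 1.09 Å at the path's start and C7-H7 at 1.27 Å at the transition state. The forecast of 1.29 Å for C7-H7 ended up 0.02 Å too long.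

And on the oxygen side? The calculation places H7-O1 at 0.97 Å at the product end and H7-O1 at 1.30 Å in the transition state. The guess of 1.22 Å for H7-O1 was 0.08 Å too short. Zero-point energy is not part of the electronic energies, and a hydrogen moves in this step.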